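Take the step `C[SiH:4](C)[C@@H:5]1[CH:7]=[CH:2][CH:9]=[C:3]1Cl>>C[SiH:4](C)[C@H:7]1[CH:5]=[C:3](Cl)[CH:9]=[CH:2]1` and start with the bonds: Si4-C7 has to form and Si4-C5 has to break. Read the labels on both sides and you see the silicon, with its two methyl groups and its hydrogen, leave C5 for C7, its neighbour in the ring. What happens to the ring of five carbons? C5-C3 rises to a double bond and C2-C9 rises to a double bond, while C7-C2 drops to a single bond and C9-C3 drops to a single bond. The chlorine sits on C3 on both sides.

The step drawn here, read from left to right, is a [1,5]-sigmatropic shift of a silyl group around a cyclopentadiene ring.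

Where does the saddle point come from? It and the minima on both sides were optimised at B3LYP-D3(BJ)/def2-SVP in gas phase, and every other level you meet today is a single point on those geometries. That leaves two open questions. How high is the barrier for this silicon shift, and how far does the number differ from level to level?

One convention before any energy: what follows is electronic energy at B3LYP-D3(BJ)/def2-SVP in the gas phase wherever nothing else is named, with each barrier counted from the reactant at its lowest located minimum.

So what do you get at the geometry's own level? The step has a barrier in electronic energy above the reactant at its lowest located minimum at B3LYP-D3(BJ)/def2-SVP in the gas phase that comes to 15.6 kcal/mol. Between its two sides the calculation puts a 1.4 kcal/mol reaction energy in electronic energy between the separate, relaxed molecules of the two sides at B3LYP-D3(BJ)/def2-SVP in the gas phase. Keep these two entries in your notes, since every shift below is counted against that level.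

Which order shall we take? Let the names decide: first the two levels that start like the geometry's own, then the three that start differently.

What does B3LYP/6-31G(d) say? For the silicon shift you read a barrier in electronic energy above the reactant at its lowest located minimum at B3LYP/6-31G(d)//B3LYP-D3(BJ)/def2-SVP in the gas phase that comes to 15.2 kcal/mol. The two sides are separated by a -0.7 kcal/mol reaction energy in electronic energy between the separate, relaxed molecules of the two sides at B3LYP/6-31G(d)//B3LYP-D3(BJ)/def2-SVP in the gas phase. Set against B3LYP-D3(BJ)/def2-SVP, B3LYP/6-31G(d)//B3LYP-D3(BJ)/def2-SVP moves the barrier, counted from the reactant at its lowest located minimum, by 0.3 kcal/mol, which counts as about the same, both in electronic energy in the gas phase.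

Next on your list is B3LYP-D3(BJ)/def2-TZVP, which keeps the name of the geometry's level and carries another basis set. Here the step shows a barrier in electronic energy above the reactant at its lowest located minimum at B3LYP-D3(BJ)/def2-TZVP//B3LYP-D3(BJ)/def2-SVP in the gas phase that comes to 15.2 kcal/mol. Its two sides come with a 0.3 kcal/mol reaction energy in electronic energy between the separate, relaxed molecules of the two sides at B3LYP-D3(BJ)/def2-TZVP//B3LYP-D3(BJ)/def2-SVP in the gas phase. Set against B3LYP-D3(BJ)/def2-SVP, B3LYP-D3(BJ)/def2-TZVP//B3LYP-D3(BJ)/def2-SVP moves the barrier, counted from the reactant at its lowest located minimum, by 0.4 kcal/mol, which counts as about the same, both in electronic energy in the gas phase.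

Now the names change. What about PBE0-D3(BJ)/def2-TZVP? This calculation yields a barrier in electronic energy above the reactant at its lowest located minimum at PBE0-D3(BJ)/def2-TZVP//B3LYP-D3(BJ)/def2-SVP in the gas phase that comes to 12.3 kcal/mol. For the two sides it yields a 0.0 kcal/mol reaction energy in electronic energy between the separate, relaxed molecules of the two sides at PBE0-D3(BJ)/def2-TZVP//B3LYP-D3(BJ)/def2-SVP in the gas phase. Set against B3LYP-D3(BJ)/def2-SVP, PBE0-D3(BJ)/def2-TZVP//B3LYP-D3(BJ)/def2-SVP lowers the barrier, counted from the reactant at its lowest located minimum, by 3.3 kcal/mol, both in electronic energy in the gas phase.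

Then M06-2X/6-311+G(d,p), with its own basis set. You find a barrier in electronic energy above the reactant at its lowest located minimum at M06-2X/6-311+G(d,p)//B3LYP-D3(BJ)/def2-SVP in the gas phase that comes to 13.4 kcal/mol. Beside it stands a 0.5 kcal/mol reaction energy in electronic energy between the separate, relaxed molecules of the two sides at M06-2X/6-311+G(d,p)//B3LYP-D3(BJ)/def2-SVP in the gas phase. Set against B3LYP-D3(BJ)/def2-SVP, M06-2X/6-311+G(d,p)//B3LYP-D3(BJ)/def2-SVP lowers the barrier, counted from the reactant at its lowest located minimum, by 2.2 kcal/mol, both in electronic energy in the gas phase.

And the last name on your list, ωB97M-V/def2-TZVP? The same saddle point now carries a barrier in electronic energy above the reactant at its lowest located minimum at ωB97M-V/def2-TZVP//B3LYP-D3(BJ)/def2-SVP in the gas phase that comes to 13.6 kcal/mol. The two sides of the step have a 0.2 kcal/mol reaction energy in electronic energy between the separate, relaxed molecules of the two sides at ωB97M-V/def2-TZVP//B3LYP-D3(BJ)/def2-SVP in the gas phase. Set against B3LYP-D3(BJ)/def2-SVP, ωB97M-V/def2-TZVP//B3LYP-D3(BJ)/def2-SVP lowers the barrier, counted from the reactant at its lowest located minimum, by 1.9 kcal/mol, both in electronic energy in the gas phase.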